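I read the drawing: `Fc1ccc([N:1]=[N+:6]=[N-:9])cc1.CO/[CH:5]=[CH:7]/C=O>>CO[C@@H:5]1[N:1](c2ccc(F)cc2)[N:6]=[N:9][C@H:7]1C=O`. C5 carries a methoxy group. C7 carries a formyl group. N1 carries the fluorophenyl ring. N9 is the bare end of the azide chain, and N6 is its middle atom. Partner A is `[N-:9]=[N+:6]=[N:1]c1ccc(F)cc1`, which bears N1, N6 and N9, and partner B is `CO/[CH:5]=[CH:7]/C=O`, which bears C5 and C7. The step drawn here, read from left to right, is a 1,3-dipolar cycloaddition of an azide to an alkene.

Now I list the changes. N1-C5 forms. N9-C7 forms. N1-N6 drops to a single bond. C5-C7 drops to a single bond. I count the ring: C5, N1, N6, N9 and C7 close a ring of five atoms. The methoxy group sits on the carbon that meets N1. The formyl group sits on the carbon that meets N9.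

How long are the two new bonds at the transition state? The optimised structure has 2.07 Å for N1-C5 and 2.14 Å for N9-C7 at the transition state. Distances alone leave me short of a measure of bonding, so I take one. Bond orders are Wiberg bond orders in the IAO basis and charges are IAO charges, at B3LYP-D3(BJ)/def2-SVP. The forming pair shows N1-C5 with a bond order of 0.35 at the transition state and N9-C7 with a bond order of 0.37. The drawn bonds of the two partners show N1-N6 with a bond order of 1.38, C5-C7 with a bond order of 1.33 and N9-N6 with a bond order of 2.05. How far along is the step at this point? The two forming bonds have made 38% of their change in bond order on average. This is an early transition state. Does the path pause anywhere? The path has a single stage.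

I move on to energies. Unless something else is named, barriers are counted from the complex of the two partners and given in free energy (harmonic, 1 atm), in the gas phase, at ωB97M-V/def2-TZVP//B3LYP-D3(BJ)/def2-SVP. Which pair of frontier orbitals sits closer? The gap from the HOMO of partner A to the LUMO of partner B at B3LYP-D3(BJ)/def2-SVP, 5.0 eV, is smaller than the gap from the HOMO of partner B to the LUMO of partner A at B3LYP-D3(BJ)/def2-SVP, 5.6 eV. What does it cost to bend each partner into shape? The electronic distortion energy of partner A at B3LYP-D3(BJ)/def2-SVP in the gas phase, 24.5 kcal/mol, is larger than that of partner B, 9.8 kcal/mol. Once bent, the two meet with an electronic interaction energy of -20.7 kcal/mol between the two distorted partners at the transition state at B3LYP-D3(BJ)/def2-SVP in the gas phase.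

How high is the climb? The calculation gives a 27.3 kcal/mol barrier at ωB97M-V/def2-TZVP//B3LYP-D3(BJ)/def2-SVP in the gas phase, in free energy (harmonic, 1 atm), above the complex of the two partners. Where does the step end? It closes with a reaction energy of -14.2 kcal/mol at ωB97M-V/def2-TZVP//B3LYP-D3(BJ)/def2-SVP in the gas phase, in free energy (harmonic, 1 atm), between the minima at the two ends of the path.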